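`C[C:6]1(C)[C:8](c2ccoc2)=[CH:1][CH2:9][S:3]1(=O)=O`

I start with the drawing. The ring has five atoms: S3, C6, C8, C1 and C9. S3 carries two oxygens and is bonded to C6 and to C9. C6 carries two methyl groups. Next to it, C8 carries a furan ring, and C8-C1 is the double bond of the ring. C1 has one hydrogen, and C9 is a methylene end.

I write the step down: `C[C:6]1(C)[C:8](c2ccoc2)=[CH:1][CH2:9][S:3]1(=O)=O>>C[C:6](C)=[C:8](c1ccoc1)[CH:1]=[CH2:9].O=[S:3]=O`.

As drawn, from left to right, this step is a cheletropic loss of sulfur dioxide from a 3-sulfolene to a diene.

C6-S3 breaks. C9-S3 breaks. Those two bonds release the sulfur with its oxygens. C6-C8 rises to a double bond. C1-C9 rises to a double bond. C8-C1 drops to a single bond.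

That settles the bookkeeping. Now the saddle point between the two ends. How high is it? One saddle point can carry several barriers, all correct. Which kind of energy do I quote? From which point do I count?

Before any number, I write down the setting, unless another is named: electronic energy, ωB97M-V/def2-TZVP//B3LYP-D3(BJ)/def2-SVP, the gas phase, with a barrier measured from the reactant at its lowest located minimum.

I begin with the bare energy. The calculation finds a 35.9 kcal/mol barrier above the reactant at its lowest located minimum, in electronic energy at ωB97M-V/def2-TZVP//B3LYP-D3(BJ)/def2-SVP in the gas phase.

Now zero-point energy goes in. I note a 33.8 kcal/mol barrier above the reactant at its lowest located minimum, in electronic energy with zero-point energy at ωB97M-V/def2-TZVP//B3LYP-D3(BJ)/def2-SVP in the gas phase.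

Enthalpy is my next kind. For it I hold a 34.2 kcal/mol barrier above the reactant at its lowest located minimum, in enthalpy at ωB97M-V/def2-TZVP//B3LYP-D3(BJ)/def2-SVP in the gas phase.

Then free energy, with every vibration harmonic. I record a 33.1 kcal/mol barrier above the reactant at its lowest located minimum, in free energy (harmonic, 1 atm) at ωB97M-V/def2-TZVP//B3LYP-D3(BJ)/def2-SVP in the gas phase.

Next I change the treatment of low modes. After Grimme, each vibration's entropy lies between that of a harmonic oscillator and that of a free rotor, the softer the vibration the closer to the rotor, while zero-point energy and enthalpy stay harmonic. Under that treatment I get a 33.2 kcal/mol barrier above the reactant at its lowest located minimum, in free energy (low modes after Grimme, 1 atm) at ωB97M-V/def2-TZVP//B3LYP-D3(BJ)/def2-SVP in the gas phase.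

The standard state is the last thing I change in the energy. For the harmonic treatment I write a 33.1 kcal/mol barrier above the reactant at its lowest located minimum, in free energy (harmonic, 1 M) at ωB97M-V/def2-TZVP//B3LYP-D3(BJ)/def2-SVP in the gas phase. For the treatment after Grimme I write a 33.2 kcal/mol barrier above the reactant at its lowest located minimum, in free energy (low modes after Grimme, 1 M) at ωB97M-V/def2-TZVP//B3LYP-D3(BJ)/def2-SVP in the gas phase.

Now the zero. Every barrier so far is counted from the reactant at its lowest located minimum. The minimum at the reactant end of the path is a starting point of its own. Counting from that minimum, I take a 36.1 kcal/mol barrier above the minimum at the reactant end of the path, in electronic energy at ωB97M-V/def2-TZVP//B3LYP-D3(BJ)/def2-SVP in the gas phase.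

Where does the step lead? The step has a reaction energy that comes to 15.3 kcal/mol between the minima at the two ends of the path, in electronic energy at ωB97M-V/def2-TZVP//B3LYP-D3(BJ)/def2-SVP in the gas phase. The step also has a reaction energy that comes to 3.0 kcal/mol between the minima at the two ends of the path, in electronic energy at B3LYP-D3(BJ)/def2-SVP in the gas phase.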